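Let us start with what the drawing itself tells you: `C/[N:7]=[N+:4](\C)[N-:2]c1ccccc1.CS[C:9]#[CH:5]>>CS[C:9]1=[CH:5][N:2](c2ccccc2)[N:4](C)[N:7]1C`. Which groups sit on the reacting atoms? Take the chain of three nitrogens in the left-hand molecule. N7 carries a methyl group, the central N4 carries a second methyl group, and N2 carries a phenyl ring. N4 bears the formal positive charge and N2 the formal negative charge. N7 is joined to N4 by a double bond, and N4 is joined to N2 by a single bond. And the other molecule? C9 carries a methylthio group, attached through sulfur, and C5 carries one hydrogen. A triple bond joins C9 and C5, and the alkyne is terminal.

The step drawn here, read from left to right, is a 1,3-dipolar cycloaddition of an azimine to an alkyne.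

What has to change? Look at the two ends of the nitrogen chain and the two alkyne carbons. Which end meets which carbon? As drawn, N7 meets the carbon with the sulfur, and N2 meets the carbon with the hydrogen. N7-C9 forms. N2-C5 forms. Those are the two new bonds between the partners. N7-N4 drops to a single bond. C9-C5 drops to a double bond.

What do you have in the product? You have a new ring of five atoms, made of three adjacent nitrogens and two carbons, and it carries no formal charges. In that ring, N2 bears the phenyl ring, N4 and N7 each bear a methyl group, C9 bears the methylthio group and C5 bears the hydrogen.

Gas phase, electronic energies, barriers from the separated molecules; the geometries come from B3LYP-D3(BJ)/def2-SVP. The barrier of this step: 23.6 kcal/mol at B3LYP/def2-SVP; 12.4 kcal/mol at B3LYP-D3(BJ)/def2-SVP; the move, -11.2 kcal/mol. Among the 255 steps of its class computed alike the median move is -8.8 kcal/mol; between -10.2 kcal/mol and -7.4 kcal/mol lie eight of ten: this step lies under the lower end of that span. For a next step of this class computed alike: add the class's median to the barrier at B3LYP/def2-SVP and allow for 1.4 kcal/mol: so near the sum came to the barrier at B3LYP-D3(BJ)/def2-SVP in eight of ten or more of these steps. On this step itself 23.6 kcal/mol with the median added gives 14.8 kcal/mol, 2.4 kcal/mol from the 12.4 kcal/mol at B3LYP-D3(BJ)/def2-SVP: outside that allowance.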